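The reaction `C[C:6]([CH3:8])=[C:9](C)[C:5](c1ccco1)=[O:2]>>C[C:6](=[CH2:8])/[C:9](C)=[C:5](/c1ccco1)[OH:2]` starts from a ketone. Its carbonyl carbon C5 carries O2 and a furan ring and is joined to C9. C9 bears a methyl group and stands in a double bond to C6, and C6 bears two methyl groups, of which C8 is one, with H8 among its hydrogens. Read along the chain, the atoms C8, C6, C9, C5 and O2 link the carbon that gives up H8 to the oxygen that receives it. Comparing the two sides of the arrow, H8-C8 breaks and H8-O2 forms. In the same step C8-C6 rises to a double bond, C6-C9 drops to a single bond, C9-C5 rises to a double bond and C5-O2 drops to a single bond. As drawn, from left to right, this step is a [1,5] sigmatropic shift of hydrogen from a methyl group, cis to the carbonyl group, to the oxygen of an enone or enal, giving a dienol.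

The saddle point of this step and the minima on both sides were optimised at B3LYP-D3(BJ)/def2-SVP in the gas phase. Three other levels then enter as single points on those same geometries. Two of them share one functional and differ in basis set; the third pairs a different functional with the basis set of the second. Two questions are open. How high does the saddle point stand above the reactant at the level of the geometry? And how far does that figure differ at each of the other three levels? Unless the sentence names something else, read every energy as electronic energy at B3LYP-D3(BJ)/def2-SVP in the gas phase and every barrier as measured from the reactant at its lowest located minimum.

The shifts come first, one level at a time, with the shared functional kept together. For the first single point, from B3LYP-D3(BJ)/def2-SVP to M06-2X/6-311+G(d,p)//B3LYP-D3(BJ)/def2-SVP the barrier, counted from the reactant at its lowest located minimum, rises by 3.9 kcal/mol; both barriers are in electronic energy in the gas phase. On the other basis set of that functional, from B3LYP-D3(BJ)/def2-SVP to M06-2X/def2-TZVP//B3LYP-D3(BJ)/def2-SVP the barrier, counted from the reactant at its lowest located minimum, rises by 3.6 kcal/mol; both barriers are in electronic energy in the gas phase. For the level with the different functional, from B3LYP-D3(BJ)/def2-SVP to ωB97X-D/def2-TZVP//B3LYP-D3(BJ)/def2-SVP the barrier, counted from the reactant at its lowest located minimum, rises by 4.7 kcal/mol; both barriers are in electronic energy in the gas phase.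

Now the barriers themselves, in the same order, starting at the level of the geometry. The step from the ketone to the dienol has a barrier of 26.0 kcal/mol above the reactant at its lowest located minimum, in electronic energy at B3LYP-D3(BJ)/def2-SVP in the gas phase. The first single point assigns it a barrier of 29.9 kcal/mol above the reactant at its lowest located minimum, in electronic energy at M06-2X/6-311+G(d,p)//B3LYP-D3(BJ)/def2-SVP in the gas phase. The second assigns it a barrier of 29.6 kcal/mol above the reactant at its lowest located minimum, in electronic energy at M06-2X/def2-TZVP//B3LYP-D3(BJ)/def2-SVP in the gas phase. The third assigns it a barrier of 30.7 kcal/mol above the reactant at its lowest located minimum, in electronic energy at ωB97X-D/def2-TZVP//B3LYP-D3(BJ)/def2-SVP in the gas phase.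

What remains is the energy gap between the two ends of the step, the ketone and the dienol. How large is it at each level? The level of the geometry yields a 10.6 kcal/mol reaction energy between the reactant and the product, each at its lowest located minimum, in electronic energy at B3LYP-D3(BJ)/def2-SVP in the gas phase. The first single point yields a 9.0 kcal/mol reaction energy between the reactant and the product, each at its lowest located minimum, in electronic energy at M06-2X/6-311+G(d,p)//B3LYP-D3(BJ)/def2-SVP in the gas phase. The second yields an 8.6 kcal/mol reaction energy between the reactant and the product, each at its lowest located minimum, in electronic energy at M06-2X/def2-TZVP//B3LYP-D3(BJ)/def2-SVP in the gas phase. The third yields an 11.6 kcal/mol reaction energy between the reactant and the product, each at its lowest located minimum, in electronic energy at ωB97X-D/def2-TZVP//B3LYP-D3(BJ)/def2-SVP in the gas phase.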